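Which bonds change when propyne meets this sulfenic acid of pyridine, and what margin belongs on a further step of the same class? In `C[C:6]#[CH:5].c1cncc([S:1][OH:3])c1>>C/[CH:6]=[CH:5]/[S@@:1](c1cccnc1)=[O:3]`, a methyl group sits on C6 and a hydrogen on C5, at the two ends of the carbon-carbon triple bond. Beside the other reacting centre stands a pyridine ring: S1 is attached to a ring carbon that is separated from the ring nitrogen by one carbon. S1 also carries O3, and O3 carries H3. As drawn, from left to right, this step is a syn addition of a sulfenic acid to an alkyne over five centres, giving the vinyl sulfoxide. Two bonds form and one breaks. The O3-H3 bond breaks, and the former H3 is bound to C6, the internal carbon of the alkyne, in the new bond C6-H3. At the terminal carbon, C5-S1 forms. C6-C5 drops to a double bond. What is new in the product, `C/[CH:6]=[CH:5]/[S@:1](=[O:3])c1cccnc1`, lies at these atoms: C6 now bears the former H3, C5 now bears S1, the two stand on the same side of the new double bond as drawn, and S1 bears O3 through a double bond. Both barriers count from the separated molecules, at B3LYP-D3(BJ)/def2-SVP, with geometries and harmonic frequencies of that level, as ideal gases at 298.15 K and 1 atm each; in this class two molecules meet at the saddle point. From electronic to Gibbs free energy a barrier adds three changes: zero-point energy, thermal enthalpy, and entropy times minus the temperature. For this step the calculation gives 12.3 kcal/mol in electronic energy and 21.8 kcal/mol in free energy: its correction is +9.5 kcal/mol. Taken alone the entropy term amounts to +11.6 kcal/mol; joining two freely moving molecules into one unit at the saddle point trades translation and rotation for vibration. Four in five corrections among 338 counted steps of this class fall between +9.4 kcal/mol and +12.2 kcal/mol; the median is +10.7 kcal/mol; the step told here lies inside that range. The electronic barrier of a further step, raised by 10.7 kcal/mol, estimates the barrier in free energy; the margin, 1.5 kcal/mol, was enough for at least four in five counted steps. 12.3 kcal/mol plus 10.7 kcal/mol makes 23.0 kcal/mol; computed: 21.8 kcal/mol; the gap, 1.2 kcal/mol, lies inside the margin.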